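`O=c1o[cH:9][c:2](-c2ccccc2)[cH:3][cH:6]1.[CH:8]#[CH:4]>>O=C1O[C@H:9]2[C:2](c3ccccc3)=[CH:3][C@@H:6]1[CH:8]=[CH:4]2`

`O=c1o[cH:9][c:2](-c2ccccc2)[cH:3][cH:6]1.C[C:4]#[CH:8]>>C[C:4]1=[CH:8][C@H:6]2C(=O)O[C@@H:9]1[C:2](c1ccccc1)=[CH:3]2`

As drawn, from left to right, either reaction is a Diels-Alder reaction of a 2-pyrone with an alkyne.

What stays the same in both: the pyrone, a six-membered ring of five carbons and one oxygen, with a phenyl group on C2. Going round from the ring oxygen, the ring runs C9, C2, C3, C6, then the carbonyl carbon, which closes back onto that oxygen. C6 and C9 are the two ends of the diene. The partner is ethyne in the hydrogen member and propyne in the methyl member, each with its triple bond between C8 and C4.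

Both reactions, as drawn: two bonds form, C6-C8 and C9-C4, and no bond breaks. Inside the old pyrone ring, C3-C2 rises to a double bond, while C6-C3 and C2-C9 each drop to a single bond. C8-C4 ends up as a double bond.

The one change is the group on C4: hydrogen in the hydrogen member, methyl in the methyl member. That group sits directly on a reacting atom. C4 is the alkyne carbon bonded to C9 in the product. C8 carries a hydrogen in both.

Each product is a bridged bicyclic lactone. C6 and C9 are the bridgeheads, joined by three two-atom bridges: the carbonyl carbon with the ring oxygen, C3 with C2, and C8 with C4. The phenyl group stays on C2, and the methyl member's product keeps its methyl on C4.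

The geometries come from B3LYP-D3(BJ)/def2-SVP for both levels; two barriers that lie 1.0 kcal/mol or less apart count as too close to call; the kind of energy and the medium stay the same throughout: electronic energy, in the gas phase; the zero of both barriers is the separated molecules.

At B3LYP-D3(BJ)/def2-SVP, the hydrogen member has a barrier of 17.6 kcal/mol and the methyl member one of 18.9 kcal/mol; the hydrogen member's is the lower by 1.3 kcal/mol.

The hydrogen member's barrier stands at 20.2 kcal/mol and the methyl member's at 21.8 kcal/mol at B3LYP-D3(BJ)/def2-TZVP; the hydrogen member's is the lower by 1.6 kcal/mol.

From B3LYP-D3(BJ)/def2-SVP to B3LYP-D3(BJ)/def2-TZVP the hydrogen member's barrier moves by +2.6 kcal/mol and the methyl member's by +2.9 kcal/mol; with its sign, as the methyl member's barrier less the hydrogen member's, the gap reads +1.3 kcal/mol and then +1.6 kcal/mol: a move of 0.3 kcal/mol.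

Taking the counted pairs of the class together, 533 pairs of 315 reactions, barriers move by 3.7 kcal/mol in the median, gaps by 0.5 kcal/mol, each taken without its sign; in eight of ten pairs the gap moves by 1.0 kcal/mol at most; among the 344 pairs with a called gap at B3LYP-D3(BJ)/def2-SVP the order is the same at B3LYP-D3(BJ)/def2-TZVP for 296, the other way round for none and too close to call for 48; this pair is one of those counted.

If a further pair of this class is in question, the gap at B3LYP-D3(BJ)/def2-TZVP is estimated as the gap at B3LYP-D3(BJ)/def2-SVP, plus or minus 1.0 kcal/mol in eight cases of ten; a single barrier is another matter: its median move, 3.7 kcal/mol, is at least twice the gap's, 0.5 kcal/mol; what is counted is what the change of level does to a pair's gap, not the error of either level.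

This pair's own move of the gap, 0.3 kcal/mol, lies within the 1.0 kcal/mol that covers eight cases of ten; and the order stands: the lower barrier is the hydrogen member's at B3LYP-D3(BJ)/def2-SVP and at B3LYP-D3(BJ)/def2-TZVP.

How often such an estimate holds was counted on some computed cases of the class; for further cases it may hold less often.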